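Two enol esters stand side by side, the ethyl member `CC[C:6](=O)[O:1]/[CH:7]=[CH:3]\[C:2](C)=[O:8]` and the hydrogen member `C[C:2](=[O:8])/[CH:3]=[CH:7]\[O:1][CH:6]=O`. In both, the acyl carbon C6 is bonded to O1, and O1 sits on C7. C7 is double-bonded to C3, and C3 is joined to C2, the ketone carbon that carries a methyl group and O8. The two molecules differ on C6 alone, which bears an ethyl group in one and a hydrogen in the other.

What happens to these atoms? The step, drawn for the ethyl member, is `CC[C:6](=O)[O:1]/[CH:7]=[CH:3]\[C:2](C)=[O:8]>>CC[C:6](=O)[O:8]/[C:2](C)=[CH:3]\[CH:7]=[O:1]`. O8-C6 forms and O1-C6 breaks, and the acyl group passes from one oxygen to the other. C2-C3 rises to a double bond, and so does C7-O1, while O8-C2 and C3-C7 each drop to a single bond. The varied group therefore sits directly on the atom that gains one bond and loses another.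

What should that group do to the barrier? The forecaster pictured C6 at the transition state as a tetrahedral-like centre between two partly bonded oxygens. With a hydrogen on C6 the acyl carbon would be strongly electrophilic and open to the approach of O8. The ethyl group should push electron density into the carbonyl and make C6 less willing to accept a second oxygen. It should also get in the way of the methyl group on C2 as the ring closes. The forecaster concluded that the hydrogen member would have the lower barrier. The forecaster also guessed the size of the gap.

What follows is electronic energy at ωB97M-V/def2-TZVP on geometries from B3LYP-D3(BJ)/def2-SVP in the gas phase wherever nothing else is named, with each barrier counted from the reactant at its lowest located minimum. The blind forecast that the hydrogen member would have the lower barrier holds: the barrier in electronic energy above the reactant at its lowest located minimum at ωB97M-V/def2-TZVP//B3LYP-D3(BJ)/def2-SVP in the gas phase for the hydrogen member, 15.9 kcal/mol, is lower than that for the ethyl member, 17.6 kcal/mol. As to the gap, the blind forecast of 3.0 kcal/mol for the gap by which the hydrogen member would lie below the other, both barriers taken in electronic energy above the reactant at its lowest located minimum at ωB97M-V/def2-TZVP//B3LYP-D3(BJ)/def2-SVP in the gas phase, came out 1.3 kcal/mol too large, which counts as a hit. In the calculation, the barrier in electronic energy above the reactant at its lowest located minimum at ωB97M-V/def2-TZVP//B3LYP-D3(BJ)/def2-SVP in the gas phase of the ethyl member lies 1.7 kcal/mol above that of the hydrogen member. For comparison, the barrier in electronic energy above the reactant at its lowest located minimum at B3LYP-D3(BJ)/def2-SVP in the gas phase for the hydrogen member, 14.5 kcal/mol, and that for the ethyl member, 15.1 kcal/mol, are about the same.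

What do the two transition states look like? Start with O8-C6, the bond that forms at the carbon bearing the varied group: O8-C6 at the transition state of the hydrogen member, 1.71 Å, is shorter than that bond at the transition state of the ethyl member, 1.79 Å. Then comes O1-C6, the bond that breaks at that carbon: O1-C6 at the transition state of the ethyl member, 1.76 Å, is longer than that bond at the transition state of the hydrogen member, 1.70 Å. Within each member the two bonds can be set against each other: O8-C6 at the transition state of the hydrogen member, 1.71 Å, and O1-C6, 1.70 Å, are about the same, and O8-C6 at the transition state of the ethyl member, 1.79 Å, and O1-C6, 1.76 Å, are about the same.

The bond orders come in now. Bond orders are Wiberg bond orders in the IAO basis, at B3LYP-D3(BJ)/def2-SVP. How far have the two bonds come, and how evenly? The mean share of their change in bond order that the two forming and breaking bonds have made at the transition state of the hydrogen member, 50%, and that at the transition state of the ethyl member, 49%, are about the same. The synchronicity at the transition state of the hydrogen member, 1.00, is larger than that at the transition state of the ethyl member, 0.92. As for the place on the path, the transition state is central in both members.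

Where does the step end? The reaction energy in electronic energy between the separate, relaxed molecules of the two sides at ωB97M-V/def2-TZVP//B3LYP-D3(BJ)/def2-SVP in the gas phase for the hydrogen member, 2.7 kcal/mol, and that for the ethyl member, 2.9 kcal/mol, are about the same.

Does the O8-C6 distance at the transition state go along with the barrier in this pair?

In this pair the lower barrier in electronic energy above the reactant at its lowest located minimum at ωB97M-V/def2-TZVP//B3LYP-D3(BJ)/def2-SVP in the gas phase goes with the shorter O8-C6 distance at the transition state.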